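A: Here is the step, from start to end. `[Rh+2:5]<-1<-2<-3<-4([O:1]C(=[O:3])C)(<-[cH]5[cH]4[cH]3[cH]2[cH-]15)<-[n:6]1c2n(Cc3ccccc3)c(=O)[nH]c2cnc1-c1ccc(c[cH:4]1)C>>[Rh+2:5]<-1<-2<-3<-4<-5(<-[O:1]=C(C)[OH:3])(<-[cH]6[cH]1[cH]4[cH]3[cH-]26)[c:4]1c(-c2ncc3c(n(Cc4ccccc4)c([nH]3)=O)[n:6]25)ccc(C)c1`

B: As drawn, Rh5-C4 and H4-O3 form, and C4-H4 breaks.

A: The step is a carbon-hydrogen cleavage at rhodium in which a bound carboxylate takes the hydrogen.

B: At the start Rh5 carries cyclopentadienyl and acetate. N6 of the fused bicyclic group sits on Rh5 as well, and the acetate reaches the metal through O1. The benzyl group hangs on a ring nitrogen of that fused group, and a methyl group sits on the aryl ring that carries C4.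

A: Though it is not drawn, at the start C4 is in contact with Rh5.

B: The start is the form with one carboxylate arm free, and the cost of getting there from the chelate is not counted.

A: The whole bears a single positive charge overall, with no counterion.

B: Both energies and geometries come from the neural network potential OrbMol v2.

A: The forecaster had the drawing, the type of step and a note on the start, and no number. What was its thinking?

B: The forecaster judged the start already well organised, with N6 on the metal, the acetate held through O1 and O3 pointing at H4. It reasoned that most of the cost, opening the chelate and bringing the aryl ring up to the metal, had been paid before the counted minimum, leaving mainly a proton shift as the metal-carbon bond developed. It took the cationic metal, with its plain ring lacking methyl groups, to be quite electrophilic, and it thought this would acidify H4 and keep the barrier low. It set aside the methyl and benzyl groups as remote, and it saw the rigid fused directing group as giving a metallacycle with modest strain. It pictured the saddle as roughly central to slightly late, with the metal-carbon bond nearly formed and the carbon-hydrogen bond clearly stretched. For the product it weighed a strong metal-aryl bond against the loss of acetate, a better donor to the cation than neutral acetic acid, and it settled on moderate exothermicity.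

A: Now the calculation. OrbMol v2 aims to copy ωB97M-V/def2-TZVPD, and a small network taught at this level on similar steps corrected its electronic energies.

B: Zero-point energy is left out of the electronic energies, and a hydrogen moves in this step.

A: The scale is gas-phase electronic energy, from the first minimum.

B: The profile opens with a climb of 4.6 kcal/mol to the saddle point.

A: The path started from one starting conformer.

B: On the barrier the forecaster gave 7.0 kcal/mol, which is 2.4 kcal/mol too high.

A: In the end form, Rh5 completes a metallacycle through C4 and N6, O3 carries the former H4, and O1 stays on the metal as the carbonyl oxygen of acetic acid. What does that form cost or pay?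

B: The second minimum sits 17.2 kcal/mol below the first.

A: The guess of -6.0 kcal/mol for the end minus the start proved 11.2 kcal/mol too high.

B: That leaves 21.8 kcal/mol for the reverse step.

A: How far has the aryl carbon come to the metal?

B: At the transition state Rh5-C4 stands at 2.19 Å; it is 2.45 Å in the reactant form and 2.02 Å in the product form. On Rh5-C4 in the transition state the forecaster named 2.20 Å, which is 0.01 Å too long.

A: And the hydrogen on its way across?

B: C4-H4 runs from 1.09 Å in the reactant form to 1.26 Å at the saddle point. The guess of 1.32 Å for C4-H4 in the transition structure was 0.06 Å too long.

A: And on the receiving oxygen?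

B: At the transition state H4-O3 is 1.41 Å, in the product form 0.98 Å. At the saddle point the angle C4-H4-O3 comes to 170°.

A: What does the acetate oxygen on the metal do meanwhile?

B: Rh5-O1 goes from 2.02 Å in the reactant form to 2.06 Å at the saddle and to 2.13 Å in the product form.

A: And the nitrogen anchor?

B: Rh5-N6 goes from 2.12 Å through 2.13 Å at the saddle to 2.11 Å. The angle N6-Rh5-C4 is 77° in the transition structure and 79° in the product form.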